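`O=c1o[cH:7][cH:1][cH:9][cH:8]1.CCC[CH:5]=[CH2:2]>>CCC[C@H:5]1[C@@H:8]2C(=O)O[C@@H:7]([CH:1]=[CH:9]2)[CH2:2]1`

`O=c1o[cH:7][cH:1][cH:9][cH:8]1.Cc1ccc([CH:5]=[CH2:2])cc1>>Cc1ccc([C@H:5]2[C@@H:8]3C(=O)O[C@@H:7]([CH:1]=[CH:9]3)[CH2:2]2)cc1`

Taken from left to right as drawn, the one reaction is a Diels-Alder reaction of a 2-pyrone with an alkene and so is the other.

The single change between the two reactions is the group on C5: the propyl member carries a propyl group there, the 4-methylphenyl member a 4-methylphenyl group. The left-hand side of each member holds two molecules, the same pyrone in both and a terminal alkene. The pyrone is a six-membered ring of five carbon atoms and one oxygen atom. A carbonyl group stands on the ring carbon between that oxygen and C8, and C7 is the ring carbon on the other side of the oxygen. In the alkene, C5 is double-bonded to C2, a methylene end. The right-hand side of each member holds one bicyclic molecule. It has two bonds that the left-hand side lacks: C8-C5 and C7-C2 form. As drawn, no pair of atoms loses its connection; C5-C2, C8-C9 and C1-C7 drop to single bonds, and C9-C1 rises to a double bond. C7 and C8 are now joined through three bridges of two atoms each: C1 and C9, C2 and C5, and the ring oxygen with the carbonyl carbon. The changed group stands directly on C5, an atom whose bonds change, on both sides: on the left it is attached at the double bond to C2, on the right C5 is bonded to C8 and C2 as well. The propyl group is bound to C5 through the end of its chain, the 4-methylphenyl group through the ring carbon para to its methyl group.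

Two reaction energies within 1.0 kcal/mol of each other are too close to call; otherwise the more negative one is named as the lower; the four numbers rest on the structures optimised in the gas phase; both reaction energies are defined alike: the difference between the separate, relaxed molecules of the two sides, with the left-hand side subtracted; the level B3LYP-D3(BJ)/def2-SVP and electronic energy are common to the four reaction energies. For the reaction energy in the gas phase the calculation returns -26.5 kcal/mol for the propyl member and -23.3 kcal/mol for the 4-methylphenyl member; the difference comes to 3.2 kcal/mol, and the lower value belongs to the propyl member. The propyl member has a reaction energy of -26.0 kcal/mol in a conductor-like polarizable continuum model of acetonitrile, the 4-methylphenyl member one of -22.3 kcal/mol; the difference comes to 3.7 kcal/mol, and the lower value belongs to the propyl member. Run the 4-methylphenyl member's reaction forwards and the propyl member's backwards, on paper: the energy of that exchange is the 4-methylphenyl member's reaction energy less the propyl member's. On going from the gas phase to the conductor-like model of acetonitrile the reaction energy of the propyl member shifts by +0.5 kcal/mol, the one of the 4-methylphenyl member by +1.0 kcal/mol; the difference was +3.2 kcal/mol and becomes +3.7 kcal/mol: a change of 0.5 kcal/mol. For this class the count runs over 178 pairs, which draw on 125 reactions: the median sizes are 1.0 kcal/mol for the shift of a reaction energy and 0.4 kcal/mol for the change of a difference; in eight pairs out of ten the change stays at 0.8 kcal/mol or less; a lower member can be named in the gas phase in 124 pairs: in the conductor-like model of acetonitrile the same member is lower in 115, the other in none, and the call is too close in 9; this pair was itself counted. If a further pair from the class is to be judged, no correction is applied: the difference in the gas phase is taken over in the conductor-like model of acetonitrile, and eight times out of ten that misses by 0.8 kcal/mol or less; in 115 of the 124 ranked pairs the lower member stays the same; for a single reaction energy the median shift is 1.0 kcal/mol, two times the difference's 0.4 kcal/mol or more; the 0.8 kcal/mol reflects how the differences scatter, not how accurate the continuum model is. The rule, applied to this pair, misses by 0.5 kcal/mol, within the 0.8 kcal/mol allowed; in the gas phase as in the conductor-like model of acetonitrile, the lower reaction energy belongs to the propyl member.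

How often such an estimate holds was counted on some computed cases of the class; for further cases it may hold less often.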